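`COc1ccc(C[S@H+:6][Si-:7](C)C)cc1`

Si7-H6 to make and S6-H6 to break: find those two bonds in the reaction as drawn, `COc1ccc(C[S@H+:6][Si-:7](C)C)cc1>>COc1ccc(C[S:6][SiH:7](C)C)cc1`. The step drawn here, read from left to right, is a shift of a hydrogen from sulfur to silicon in the Lewis adduct of a silylene with a single thiol molecule, the second half of the insertion into the S-H bond, computed in the gas phase.

What do you see on the left? One molecule with two formal charges in it: plus on S6, minus on Si7. Which groups do those two atoms carry? S6 bears H6 and a methylene group, and that methylene is attached to a benzene ring with a methoxy group in the para position. Si7 bears two methyl groups and has three bonds as drawn. And on the right? Again one molecule, this time with no formal charge anywhere. Now take the reacting atoms one at a time. At S6, the bond S6-H6 breaks and the plus charge is gone, which leaves sulfur with two bonds. At Si7, the new bond Si7-H6 forms and the minus charge is gone, which leaves silicon with four bonds. Where does H6 end up? On Si7, the direct neighbour of S6, as the one hydrogen on that silicon.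

For both reaction energies the reactant side's energy is taken off the product side's: a difference between the reactant and the product, each at its lowest located minimum; throughout this class one molecule becomes another; a single level serves throughout, B3LYP-D3(BJ)/def2-SVP in the gas phase, for geometries and harmonic frequencies too; 298.15 K, every species an ideal gas at 1 atm; the entropy term means minus the temperature times the entropy of the product side less that of the reactant side, so lost entropy shows as a plus. The electronic reaction energy of this step, -52.5 kcal/mol, becomes -51.3 kcal/mol in free energy: the correction amounts to +1.2 kcal/mol. The number of molecules stays the same, so translation and nearly all rotation carry over: the entropy term alone comes to +0.7 kcal/mol; zero-point energy and thermal enthalpy make up the other +0.5 kcal/mol of the correction. Class aside, over 17,607 computed steps in which one molecule becomes another, none larger than 26 non-hydrogen atoms, the corrections have +0.1 kcal/mol as their median, and four in five of them lie from -1.6 kcal/mol to +3.1 kcal/mol; so the rule by the count of molecules reads, for a step of no known class: its electronic reaction energy unchanged, with 3.0 kcal/mol as the margin. The 141 steps counted for this class have their median correction at +1.3 kcal/mol, and four in five of the corrections lie between +0.5 kcal/mol and +2.2 kcal/mol; the step told here stands inside that range. To estimate the reaction energy in free energy of a further step of this class, add 1.3 kcal/mol to its electronic reaction energy and allow a margin of 0.9 kcal/mol, that range's farthest reach from its median, which covers at least four in five of the counted steps; it is the correction's spread that the margin measures: how accurate the reaction energy is at this level is another matter; this class's margin exceeds half of its median correction (0.9 kcal/mol against 1.3 kcal/mol): four in five counted steps are corrected the same way, by anything from +0.5 kcal/mol to +2.2 kcal/mol, so the class's rule gives the sign rather than the amount. This step by the count of molecules: -52.5 kcal/mol unchanged, against -51.3 kcal/mol from the calculation, a gap of 1.2 kcal/mol, inside the count's margin of 3.0 kcal/mol. With the class known, -52.5 kcal/mol plus 1.3 kcal/mol comes to -51.2 kcal/mol, which leaves 0.1 kcal/mol to the computed -51.3 kcal/mol, inside the class's margin of 0.9 kcal/mol; here the class's rule comes nearer.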